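`O=[S@@:6]1[CH2:8][CH:5]=[CH:2][CH2:9][O:3]1>>O=[S:6]=[O:3].[CH2:8]=[CH:5][CH:2]=[CH2:9]`

`O=[S@@:6]1[CH2:8][C:5](c2ccc(Br)cc2)=[CH:2][CH2:9][O:3]1>>O=[S:6]=[O:3].Brc1ccc([C:5](=[CH2:8])[CH:2]=[CH2:9])cc1`

One class holds both reactions shown: taken from left to right as drawn, either one is a retro-hetero-Diels-Alder loss of sulfur dioxide from a sultine to a diene.

Same in the hydrogen member and the 4-bromophenyl member: the left-hand side is one molecule, a six-membered ring running S6, C8, C5, C2, C9, O3 and back to S6, with a second oxygen doubly bonded to S6 and a double bond between C5 and C2. The right-hand side is two molecules: sulfur dioxide, which holds S6 and O3, and the diene, which holds C8, C5, C2 and C9.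

Two bonds break, C8-S6 and C9-O3. Nothing joins atoms that were unbonded on the left. The new double bonds lie between atoms already bonded there: C8-C5 rises to a double bond, C2-C9 rises to a double bond, and O3-S6 rises to a double bond. C5-C2 drops to a single bond.

The one change between the members is on C5: a hydrogen in the hydrogen member, a 4-bromophenyl group in the 4-bromophenyl member, with the bromine on the ring carbon opposite the one bonded to C5. On the left-hand side, the group stands on a carbon of the ring double bond, next to C8, the carbon that is bonded to S6. On the right-hand side, it stands on an inner carbon of the diene, next to the terminal C8 and to C2. Either way, C5 is itself an atom whose bonds change.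

Either member's reaction energy is a difference between the separate, relaxed molecules of the two sides: right-hand side less left-hand side; what is compared throughout is the electronic reaction energy in the gas phase; the structures of reactants and products were optimised once, at B3LYP-D3(BJ)/def2-SVP, and both levels use them; a difference of 1.0 kcal/mol or less is too close to call; above that, the lower reaction energy is the more negative or less positive one.

At B3LYP-D3(BJ)/def2-SVP, 14.4 kcal/mol is computed as the reaction energy of the hydrogen member, 16.2 kcal/mol as that of the 4-bromophenyl member; the difference comes to 1.8 kcal/mol, and the lower value belongs to the hydrogen member.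

For the reaction energy at B3LYP-D3(BJ)/def2-TZVP the calculation returns 4.3 kcal/mol for the hydrogen member and 5.9 kcal/mol for the 4-bromophenyl member; the hydrogen member's reaction energy is the lower of the two, by 1.6 kcal/mol.

The difference, the 4-bromophenyl member's reaction energy less the hydrogen member's, is what a formal exchange would cost or give: the 4-bromophenyl member's reaction forwards together with the hydrogen member's backwards.

From B3LYP-D3(BJ)/def2-SVP to B3LYP-D3(BJ)/def2-TZVP, -10.1 kcal/mol is the shift of the hydrogen member's reaction energy and -10.3 kcal/mol that of the 4-bromophenyl member's; with its sign, the difference is +1.8 kcal/mol before and +1.6 kcal/mol after the change, 0.2 kcal/mol apart.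

For this class the count runs over 306 pairs, which draw on 266 reactions: a pair's difference changes by a median of 0.3 kcal/mol, against 10.7 kcal/mol for a reaction energy alone, both as sizes; in eight pairs out of ten the change is 0.9 kcal/mol or less; a lower member is named at B3LYP-D3(BJ)/def2-SVP in 159 pairs; at B3LYP-D3(BJ)/def2-TZVP that member stays lower in 130, gives way in none, and the call is too close in 29; this pair was itself counted for the class.

On a further pair from this class, no correction is applied: the difference at B3LYP-D3(BJ)/def2-SVP is taken over at B3LYP-D3(BJ)/def2-TZVP, and eight times out of ten that misses by 0.9 kcal/mol or less; in 130 of the 159 ranked pairs the lower member stays the same; for a single reaction energy the median shift is 10.7 kcal/mol: at least twice a difference's 0.3 kcal/mol; whether either level is right in itself, these counts do not say.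

This pair's own difference changes by 0.2 kcal/mol between the two settings, within the rule's 0.9 kcal/mol; and the hydrogen member keeps the lower reaction energy from B3LYP-D3(BJ)/def2-SVP to B3LYP-D3(BJ)/def2-TZVP.

How often such an estimate holds was counted on some computed cases of the class; for further cases it may hold less often.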